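`F/[CH:1]=[CH:2]/[CH:9]=[CH2:8].O=C1C=CC(=O)[CH:7]=[C:3]1Br`

Fluorine sits on C1 at one end of the diene `[CH2:8]=[CH:9]/[CH:2]=[CH:1]/F`, whose chain runs on through C2 and C9 to the methylene end C8. Bromine sits on C3 of the six-membered ring `O=C1C=CC(=O)[C:3](Br)=[CH:7]1`, and its ring neighbour C7 carries hydrogen. That ring holds two carbonyl groups, and C3 and C7 each stand next to a carbonyl carbon. The step as drawn is `F/[CH:1]=[CH:2]/[CH:9]=[CH2:8].O=C1C=CC(=O)[CH:7]=[C:3]1Br>>O=C1C=CC(=O)[C@@H:7]2[C@@H:1](F)[CH:2]=[CH:9][CH2:8][C@:3]12Br`. As drawn, from left to right, this step is a Diels-Alder reaction. The two molecules on the left become the single molecule `O=C1C=CC(=O)[C@@:3]2(Br)[CH2:8][CH:9]=[CH:2][C@H:1](F)[C@@H:7]12`, built from two fused six-membered rings: the ring with the two carbonyl groups and a new ring of C1, C2, C9, C8, C3 and C7. Two bonds form: C8-C3 joins the methylene end to the carbon bearing bromine, and C1-C7 joins the carbon bearing fluorine to the ring carbon bearing hydrogen. C2-C1 drops to a single bond, C8-C9 drops to a single bond and C3-C7 drops to a single bond, while C9-C2 rises to a double bond. C3 and C7 are the two ring-fusion atoms of the product; C3 holds bromine, C7 holds hydrogen, and C1, with its fluorine, is bonded directly to C7. The energies are electronic, in the gas phase; by reaction energy is meant the difference between the separate, relaxed molecules of the two sides; the geometries come from B3LYP-D3(BJ)/def2-SVP and stay the same at both levels. From B3LYP-D3(BJ)/def2-SVP to B3LYP-D3(BJ)/def2-TZVP this step's reaction energy goes from -42.4 kcal/mol to -34.6 kcal/mol; the shift is +7.8 kcal/mol. For this class (4,069 counted steps), the same change of level shifts the reaction energy by +7.6 kcal/mol in the median, by +5.0 kcal/mol to +8.9 kcal/mol in eight of ten; this step is among those counted and lies inside that span. On a further step of the class, its reaction energy at B3LYP-D3(BJ)/def2-SVP plus 7.6 kcal/mol stands for the one at B3LYP-D3(BJ)/def2-TZVP, with a margin of 2.6 kcal/mol, that span's farthest reach from its median; the margin is on the shift between the two levels alone, not on how accurate either level is. Applied to this step, the rule turns -42.4 kcal/mol into -34.8 kcal/mol (plus 7.6 kcal/mol), where B3LYP-D3(BJ)/def2-TZVP gives -34.6 kcal/mol, 0.2 kcal/mol away, inside the margin. B3LYP-D3(BJ)/def2-TZVP puts this step's reaction energy too high: on the same geometries ωB97M-V/def2-TZVP gives -45.1 kcal/mol.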